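Question: which bonds change in the step `C/[N+:5]([CH2-:2])=[CH:6]/[C:1](C)=O.C[Se][CH:7]=[CH2:4]>>C[Se][C@@H:7]1[CH2:2][N:5](C)[C@@H:6]([C:1](C)=O)[CH2:4]1`, and how high is its barrier?

Begin with the groups on the reacting atoms. The ylide is built around N5, which bears a formal positive charge, a methyl group and a double bond to C6. N5 is also joined by a single bond to C2, a methylene end with a formal negative charge. C6 carries one hydrogen and the acetyl group, whose carbonyl carbon is C1. In the vinyl selenide, C7 carries the methylselanyl group directly, and C4 is the unsubstituted methylene end of the double bond C4-C7.

The three atoms C2, N5 and C6 make up one reacting unit, and C4 and C7 make up the other. The product shows which end goes to which: C6 is bonded to C4, and C2 is bonded to C7. So the carbon with the acetyl group meets the unsubstituted end of the vinyl group, and the methylene end of the ylide meets the carbon that bears selenium.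

Two bonds form in this step: C6-C4 and C2-C7. C4-C7 and N5-C6 drop to single bonds. The product is a five-membered ring, running C7, C2, N5, C6, C4 and back to C7, with the methyl group on N5, the acetyl group on C6 and the methylselanyl group on C7. C4 stands between the two substituted ring carbons, and both of those carbons are stereocentres as drawn. N5 and C2 bear no formal charge in the product. The carbon-oxygen double bond of the acetyl group is drawn unchanged, and the selenium keeps its methyl group. The transition state of the step is endo, with the acetyl carbonyl group s-cis to the reacting N5-C6 double bond.

What remains is the height of the barrier.

Energies are electronic, at B3LYP-D3(BJ)/def2-SVP; the barrier is counted from the complex of the two partners; each number in a solvent rests on single points at the gas-phase geometries and is set against the gas phase; 0.5 kcal/mol or less counts as about the same.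

The calculation gives the addition a barrier of 5.9 kcal/mol in the gas phase.

In the conductor-like model acetonitrile raises the barrier by 1.2 kcal/mol and toluene raises it by 0.7 kcal/mol.

In SMD acetonitrile raises the barrier by 0.8 kcal/mol and toluene raises it by 0.4 kcal/mol: the second counts as about the same as in the gas phase.

The conductor-like model and SMD lie within 0.5 kcal/mol of each other in the barrier, for each solvent.

The charges are IAO charges.

The labelled atoms are, as drawn, the carbonyl carbon C1, the methylene carbon C2, the vinyl carbons C4 and C7, the nitrogen N5 and the acetyl-bearing carbon C6; C6-C4 and C2-C7 form at them, and C4-C7 and N5-C6 drop to single bonds.

At the transition state the labelled atoms bear about as much charge, signs aside, as at the reactant end of the path.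

Of every 100 steps computed alike whose labelled atoms bear about as much charge, signs aside, at the transition state, acetonitrile in the conductor-like model lowers the barrier in 54, leaves it about the same in 33 and raises it in 13: this step is one of the 13 with the higher barrier; in SMD acetonitrile raises this step's barrier.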